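`[H]/N=[C:5](\N)[CH2:6][CH2:8][C:7](C)=O`

The ring of reacting atoms at the saddle point holds four carbons, C5, C6, C8 and C7, in this reaction: `[H]/N=[C:5](\N)[CH2:6][CH2:8][C:7](C)=O>>[CH2:8]=[CH2:6].[H]/N=[C:5](\N)[C:7](C)=O`. Sorted by what happens to the bonds, this step stands with steps that start from one molecule, from two public data sets, recomputed at one level, in which likewise a carbon-carbon bond forms, two carbon-carbon bonds break and a carbon-carbon single bond becomes a double bond. The sorting looks at the changing bonds and at which of them share an atom, at nothing beyond in the molecule; the members hold up to 10 non-hydrogen atoms.

The reactant is an open chain of five carbons, with an amidine at one end and a methyl ketone at the other. C5 is the amidine carbon: it has a double bond to a nitrogen bearing one hydrogen, a single bond to an amino group, and a single bond to C6. C6 and C8 are methylene groups, each with two hydrogens, joined to each other by a single bond. C7 is the ketone carbon, bonded to C8, to the methyl group and, by a double bond, to oxygen. The two methylene groups stand between C5 and C7 in the chain, and neither of these two carbons bears a hydrogen.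

In this one step, C6-C5 breaks, C8-C7 breaks, C5-C7 forms and C6-C8 rises to a double bond. New in the products are ethene, `[CH2:8]=[CH2:6]`, built from C6 and C8, and the C5-C7 bond of `[H]/N=[C:5](\N)[C:7](C)=O`: C5 has traded C6 for C7 as its carbon neighbour, and C7 has traded C8 for C5, which places the amidine carbon directly beside the ketone carbon.

Measured from the minimum at the reactant end of the path, the two barriers share one level, B3LYP-D3(BJ)/def2-SVP, which also gave geometries and harmonic frequencies; the gas counts as ideal, 1 atm, 298.15 K; in this class one molecule passes through the saddle point. Zero-point energy, thermal enthalpy and entropy all change on the way up; the first two changes, and minus the temperature times the third, make the electronic barrier a free energy of activation. -0.9 kcal/mol: that is the correction of this step, whose barrier is 90.3 kcal/mol in electronic energy and 89.4 kcal/mol in free energy. Among 406 steps of this class the correction runs from -3.5 kcal/mol to -1.0 kcal/mol in four cases of five, with -2.1 kcal/mol as its median; the step told here lies over that range. Taking 2.1 kcal/mol off the electronic barrier of each of these steps gave the one in free energy to within 1.4 kcal/mol in at least four cases in five: the margin to keep. Checked on this step itself: 88.2 kcal/mol from the rule, 89.4 kcal/mol from the calculation, a distance of 1.2 kcal/mol, inside the margin; the margin is the greater distance from the median to an end of the range, so a step past the end nearer the median may still fall inside it.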